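Five atoms make the ring in which the bonds change, drawn here for the trimethylsilyl member: `C[Si](C)(C)[N:6]=[N+:7]=[N-:5].C/[CH:4]=[CH:3]\CC#N>>C[Si](C)(C)[N:6]1[N:7]=[N:5][C@H:3](CC#N)[C@@H:4]1C`. The three nitrogens N6, N7 and N5 lie in a chain, and C4 and C3 are the two carbons of the double bond in `C/[CH:4]=[CH:3]\CC#N`. Two bonds form, N6-C4 and N5-C3. C4-C3 drops to a single bond, and N6-N7 drops to a single bond. All seven members share these changes.

What differs between the members? Only the group on N6. N6 is itself one of the five ring atoms, and the group is bonded straight to it. The atom that joins the group to N6 sorts the members into three sets. In the trimethylsilyl member that atom is silicon, and in the phenylsulfonyl member, `[N-:5]=[N+:7]=[N:6]S(=O)(=O)c1ccccc1`, it is sulfur. In the other five it is a carbon of a phenyl ring. The 4-chlorophenyl, 4-cyanophenyl, 4-fluorophenyl and 4-(trifluoromethyl)phenyl members carry their substituent para to N6, and the 3-fluorophenyl member, `[N-]=[N+]=Nc1cccc(F)c1`, carries its fluorine at the meta position.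

How high is the climb in each member? The level is ωB97M-V/def2-TZVP//B3LYP-D3(BJ)/def2-SVP in the gas phase, the energies are given in electronic energy and a barrier is counted from the separated molecules, unless something else is named. The seven barriers stand in rising order of the barrier in electronic energy above the separated molecules at ωB97M-V/def2-TZVP//B3LYP-D3(BJ)/def2-SVP in the gas phase: the phenylsulfonyl member, 17.1 kcal/mol, and the 4-fluorophenyl member, 17.3 kcal/mol, and the 3-fluorophenyl member, 17.7 kcal/mol, and the 4-(trifluoromethyl)phenyl member, 17.7 kcal/mol, and the 4-cyanophenyl member, 17.7 kcal/mol, and the 4-chlorophenyl member, 18.0 kcal/mol, about the same; the trimethylsilyl member, 21.6 kcal/mol. The calculation finds a range of 4.5 kcal/mol between the lowest and the highest value of the barrier in electronic energy above the separated molecules at ωB97M-V/def2-TZVP//B3LYP-D3(BJ)/def2-SVP in the gas phase in the series.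

Which other quantity changes from member to member along with the barrier? Take the reaction energy first. Each member ends in a ring of five atoms, as in `C[C@@H]1[C@H](CC#N)N=NN1S(=O)(=O)c1ccccc1`, and the energy of that ring against the starting molecules is the next thing to ask about. The members line up in rising order of the reaction energy in electronic energy between the separate, relaxed molecules of the two sides at ωB97M-V/def2-TZVP//B3LYP-D3(BJ)/def2-SVP in the gas phase: the 4-cyanophenyl member, -32.9 kcal/mol, and the 3-fluorophenyl member, -32.8 kcal/mol, and the 4-(trifluoromethyl)phenyl member, -32.8 kcal/mol, and the 4-chlorophenyl member, -32.5 kcal/mol, and the 4-fluorophenyl member, -32.3 kcal/mol, about the same; the phenylsulfonyl member, -31.2 kcal/mol; the trimethylsilyl member, -26.4 kcal/mol.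

The structures at the top of the climb come next, and the charges are IAO charges and the bond orders are of Wiberg's kind, in the IAO basis, at B3LYP-D3(BJ)/def2-SVP. How far have the forming bonds come there? The transition state is early in all seven members. On average the two forming bonds stand at 40% of their change in bond order at the transition state of the trimethylsilyl member, and on average the two forming bonds stand at 35% of their change in bond order at the transition state of the phenylsulfonyl member.

How evenly do the two forming bonds change? The saddle points stand in rising order of the synchronicity at the transition state: the 4-chlorophenyl member, 0.90, and the 4-cyanophenyl member, 0.90, and the 4-(trifluoromethyl)phenyl member, 0.91, and the phenylsulfonyl member, 0.91, and the 3-fluorophenyl member, 0.92, and the 4-fluorophenyl member, 0.92, about the same; the trimethylsilyl member, 0.98.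

What does one of the forming bonds measure at that point? The phenylsulfonyl member has N5-C3 measuring 2.12 Å at the transition state of the phenylsulfonyl member, and the trimethylsilyl member has N5-C3 measuring 2.09 Å at the transition state of the trimethylsilyl member.

One question remains, on the atom that carries the group: what charge does N6 hold at the transition state? The seven values stand in rising order of the charge on N6 at the transition state: the phenylsulfonyl member, -0.46 e; the trimethylsilyl member, -0.43 e; the 3-fluorophenyl member, -0.19 e, and the 4-(trifluoromethyl)phenyl member, -0.19 e, and the 4-chlorophenyl member, -0.19 e, and the 4-cyanophenyl member, -0.19 e, and the 4-fluorophenyl member, -0.19 e, about the same.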